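The forecaster thought of a highly reactive electrophilic radical on seeing `O(C)C(C1=C[c:3]2c(cc[c:4]([N+]([O-])=O)[cH:9]2)N(Cc2ccccn2)C1)=O.F[C:1](F)F>>O=C(C1CN(Cc2ncccc2)C2=[C:3]([C@@H:9]([C:1](F)(F)F)[C:4]([N+]([O-])=O)C=C2)C=1)OC`. The drawing shows an addition of a small carbon radical to a ring carbon of a six-membered aromatic ring.

Which bonds have to change? C9 carries a hydrogen and lies between C3 and C4 in the six-membered ring, and C4 bears the nitro group. The bond C9-C1 forms. C9-C4 and C3-C9 each drop to a single bond in the product as drawn, where C9 bears both the hydrogen and the trifluoromethyl group. The drawn product has its unpaired electron on C4.

What should the electrons make of this? The forecaster reasoned that the spin of the adduct would spread over C4, C3 and the ring carbon para to C9. It thought the nitro group on C4 would hold spin well. The forecaster argued that the ring nitrogen would donate density and suit this radical. It reasoned that the nitro group would withdraw density. The forecaster concluded that the electronic part of the barrier would resemble that of addition to a simple aromatic ring, or lie slightly under it.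

What else would enter the barrier? The forecaster judged that the entropy lost on combining two separated species would dominate the free energy barrier. It reasoned that the barrier would be the electronic part plus that cost.

How would the saddle point look? The forecaster reasoned that the strong new carbon-carbon bond would make the step exothermic. From that the forecaster expected an early transition state. It expected the forming bond between C9 and C1 to be long.

How high is the barrier in the calculation? The source of both geometries and energies is a neural network potential, OrbMol v2. Numbers mean gas-phase free energy (Grimme's treatment of low modes, at 298 K and 1 atm), counted from the separated molecules. The calculation yields a barrier that comes to 13.8 kcal/mol. The blind guess of 11.0 kcal/mol for the barrier came out 2.8 kcal/mol too low. The path was followed from a single starting conformer.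

What separates the two sides in energy? The step comes with a reaction energy that comes to -11.6 kcal/mol between the isolated, relaxed molecules of the two sides.

What happens to the ring bonds at C9? The computation gives C9-C4 measuring 1.38 Å at the reactant end and C3-C9 at 1.38 Å in the path's first minimum. Next stand C9-C4 at 1.41 Å at the saddle point and C3-C9 at 1.41 Å in the transition structure. Beside them come C9-C4 at 1.49 Å at the end of the path and C3-C9 at 1.50 Å at the end of the path.

And the new bond? The optimised structures have C9-C1 of length 1.54 Å in the path's last minimum, beside a C9-C1 length of 2.23 Å in the transition structure. The forecast of 2.32 Å for C9-C1 proved 0.09 Å too long. The potential imitates ωB97M-V/def2-TZVPD. The energy of the separated reactants was raised by four tenths of a kcal/mol, to match DFT on steps of this kind.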